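At the reactant end of the path stand two partners. One is `C[C:9]#[N+:7][S-:8]`, a chain of three atoms, C9, N7 and S8, with a methyl group on C9, a triple bond between C9 and N7, a formal positive charge on N7 and a formal negative charge on S8. The other is `C[C:4](C)=[CH:3]OC(F)(F)F`, an alkene whose double bond joins C4, which carries two methyl groups, to C3, which carries one hydrogen and the trifluoromethoxy group. The step as drawn is `C[C:9]#[N+:7][S-:8].C[C:4](C)=[CH:3]OC(F)(F)F>>C[C:9]1=[N:7][S:8][C@H:3](OC(F)(F)F)[C:4]1(C)C`. The step drawn here, read from left to right, is a 1,3-dipolar cycloaddition of a nitrile sulfide to an alkene.

Comparing the two sides atom by atom, C9 meets C4 and S8 meets C3: C9-C4 forms and S8-C3 forms. C4-C3 drops to a single bond, and C9-N7 is drawn triple on the left and double on the right. The formal charges on N7 and S8 are gone from the right-hand side. The product `C[C:9]1=[N:7][S:8][C@H:3](OC(F)(F)F)[C:4]1(C)C` holds a five-membered ring. The methyl group on C9, the two methyl groups on C4 and the trifluoromethoxy group on C3 all stay where they are, and no bond is drawn as breaking.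

For the tracking of the new bonds, bond orders are Wiberg bond orders in the IAO basis and charges are IAO charges. Where on the path does the transition state lie? The transition state lies at 30% of the stretch of the path in which the bonds change, and judged by how far the bond changes have come, the transition state is early. For the heights along the path, barriers are counted from the complex of the two partners; unless something else is named they are given in electronic energy, in the gas phase, at B3LYP-D3(BJ)/def2-SVP. How high does the transition state stand? The calculation gives a barrier of 18.8 kcal/mol in electronic energy above the complex of the two partners at B3LYP-D3(BJ)/def2-SVP in the gas phase. Beside it stands a barrier of 21.8 kcal/mol in electronic energy above the complex of the two partners at ωB97M-V/def2-TZVP//B3LYP-D3(BJ)/def2-SVP in the gas phase.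

Do C9-C4 and S8-C3 change together or one after the other? Along the path the bonds change in one stage. C9-C4 reaches half of its change at 41% of the stretch of the path in which the bonds change, and S8-C3 reaches half of its change at 48% of that stretch.

Now look at the pairs C9, C4 and S8, C3: at 51% of the stretch of the path in which the bonds change the electronic energy at B3LYP-D3(BJ)/def2-SVP in the gas phase is 11.8 kcal/mol above the complex of the two partners, with C9-C4 at 1.93 Å (bond order 0.64), S8-C3 at 2.58 Å (0.53). Then C9-C4 and S8-C3 once more: at 99% of that stretch the energy is -22.9 kcal/mol, with C9-C4 at 1.55 Å (bond order 0.94), S8-C3 at 2.06 Å (0.88). At 99% of that stretch the path is not yet at its end: the energy there lies 8.7 kcal/mol above the minimum at the product end of the path. The step has a -31.6 kcal/mol reaction energy in electronic energy between the minima at the two ends of the path at B3LYP-D3(BJ)/def2-SVP in the gas phase. With the geometries unchanged, a better level, ωB97M-V/def2-TZVP, gives this step a reaction energy of -42.1 kcal/mol.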